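`Cl[C:3]([CH:6]=[CH2:7])=[CH2:5].C[C:8]1=[CH:4]CCC1=O>>C[C@:8]12C(=O)CC[C@H:4]1[CH2:5][C:3](Cl)=[CH:6][CH2:7]2`

`Cl[C:3]([CH:6]=[CH2:7])=[CH2:5].O=C1CC[CH:4]=[C:8]1Br>>O=C1CC[C@H:4]2[CH2:5][C:3](Cl)=[CH:6][CH2:7][C@@:8]12Br`

Read from left to right, both reactions drawn here are of one class: each is a Diels-Alder reaction.

The single change between the two structures is the group on C8: a methyl group in the methyl member, a bromine atom in the bromo member. C8 is one of the atoms that gains a bond, so the changed group sits directly on a reacting atom. Everything else is common to both. The diene is the same molecule in the two reactions, a chain of four carbons, C5, C3, C6 and C7, with double bonds C3-C5 and C7-C6 and a chlorine atom on C3. The dienophile is a cyclopentenone: a ring of five atoms whose double bond joins C8 and C4, with the ketone carbon bonded to C8 and two methylene groups linking that carbon to C4. In both reactions C7-C8 and C5-C4 form, and no bond breaks outright. C8-C4, C3-C5 and C7-C6 each drop to a single bond, and C6-C3 rises to a double bond. Each product holds a new ring of six atoms, C8, C7, C6, C3, C5 and C4, fused to the ring of five atoms along C8-C4. The chlorine atom stays on C3, now part of the double bond C6-C3. C8 ends up bonded to C7, C4, the ketone carbon and the methyl group or bromine atom.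

The barriers are told in electronic energy, in the gas phase; both levels are asked on one set of geometries, optimised at B3LYP-D3(BJ)/def2-SVP; either member's barrier starts from the separated molecules; at 1.0 kcal/mol or less a gap counts as too close to call.

The barriers at M06-2X/def2-TZVP are 20.3 kcal/mol for the methyl member and 18.5 kcal/mol for the bromo member; the bromo member's is the lower by 1.8 kcal/mol.

For the methyl member the barrier at ωB97M-V/def2-TZVP is 21.1 kcal/mol, for the bromo member it is 19.1 kcal/mol; the gap is 2.0 kcal/mol, and the lower barrier is the bromo member's.

With the change of level the methyl member's barrier moves by +0.8 kcal/mol and the bromo member's by +0.6 kcal/mol; the gap, the bromo member's barrier less the methyl member's, goes from -1.8 kcal/mol to -2.0 kcal/mol: a move of 0.2 kcal/mol.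

Taking the counted pairs of the class together, 3,577 pairs of 3,821 reactions, by size, the median move is 0.8 kcal/mol for a barrier and 0.2 kcal/mol for a gap, and eight gaps of ten move by 0.3 kcal/mol or less; counted over the 1,957 pairs whose gap is called at M06-2X/def2-TZVP: the same order at ωB97M-V/def2-TZVP in 1,832, the other order in none, too close to call in 125; this pair is among those counted.

Should a further pair of this class come up, carry the gap over from M06-2X/def2-TZVP to ωB97M-V/def2-TZVP unchanged and allow 0.3 kcal/mol, which covers eight cases of ten; against a gap's 0.2 kcal/mol, a barrier's own median move is 0.8 kcal/mol: twice as much or more; these numbers are on the change of level alone, not on how true either level is.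

This pair's gap moves by 0.2 kcal/mol, within the 0.3 kcal/mol that eight of ten keep; the bromo member has the lower barrier at M06-2X/def2-TZVP and at ωB97M-V/def2-TZVP alike: the order holds.

How often such an estimate holds was counted on some computed cases of the class; for further cases it may hold less often.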